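`C1CC([C@@H:5]([CH2:3][CH:1]=[CH2:7])[CH:2]=[CH2:9])C1`

Two changes to the skeleton define this step: C7-C9 forms and C3-C5 breaks. The reactant is `C1CC([C@@H:5]([CH2:3][CH:1]=[CH2:7])[CH:2]=[CH2:9])C1`, in which C5 carries a cyclobutyl group, a vinyl group made of C2 and C9, and an allyl group running from C3 through C1 to C7. The product is `C1CC(/[CH:5]=[CH:2]\[CH2:9][CH2:7][CH:1]=[CH2:3])C1`.

What happens to the double bonds in between? As drawn, C7-C1 drops to a single bond and C1-C3 rises to a double bond. On the other side C2-C9 drops to a single bond and C5-C2 rises to a double bond. The reacting atoms form a ring of six atoms at the transition state, and the optimised structure has it as a boat.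

How high is the saddle point, and what does it mean to quote one number for it? A convention has to be fixed at this point: what follows is electronic energy at ωB97M-V/def2-TZVP on geometries from B3LYP-D3(BJ)/def2-SVP in the gas phase wherever nothing else is named, with each barrier counted from the reactant at its lowest located minimum.

In that convention the calculation finds a barrier in electronic energy above the reactant at its lowest located minimum at ωB97M-V/def2-TZVP//B3LYP-D3(BJ)/def2-SVP in the gas phase that comes to 47.4 kcal/mol.

Does the starting point of the count matter here? There is one molecule and no partner to separate from, but the path has its own end point. For this step the result is a barrier in electronic energy above the minimum at the reactant end of the path at ωB97M-V/def2-TZVP//B3LYP-D3(BJ)/def2-SVP in the gas phase that comes to 47.4 kcal/mol.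

What does the next kind of energy add? Zero-point energy is the vibrational energy that a molecule keeps even in its ground vibrational state. With this term included, going from electronic energy to electronic energy with zero-point energy at B3LYP-D3(BJ)/def2-SVP in the gas phase lowers the barrier, counted from the reactant at its lowest located minimum, by 1.3 kcal/mol. The saddle point then stands at a barrier in electronic energy with zero-point energy above the reactant at its lowest located minimum at ωB97M-V/def2-TZVP//B3LYP-D3(BJ)/def2-SVP in the gas phase that comes to 46.0 kcal/mol.

And the thermal terms? For the enthalpy, going from electronic energy to enthalpy at B3LYP-D3(BJ)/def2-SVP in the gas phase lowers the barrier, counted from the reactant at its lowest located minimum, by 1.7 kcal/mol, and the computed value is a barrier in enthalpy above the reactant at its lowest located minimum at ωB97M-V/def2-TZVP//B3LYP-D3(BJ)/def2-SVP in the gas phase that comes to 45.6 kcal/mol.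

What does the free energy do to the number? In the harmonic treatment, going from electronic energy to free energy (harmonic, 1 atm) at B3LYP-D3(BJ)/def2-SVP in the gas phase moves the barrier, counted from the reactant at its lowest located minimum, by 0.6 kcal/mol, which counts as about the same. This leaves a barrier in free energy (harmonic, 1 atm) above the reactant at its lowest located minimum at ωB97M-V/def2-TZVP//B3LYP-D3(BJ)/def2-SVP in the gas phase that comes to 46.8 kcal/mol.

Does the handling of the low modes change it? With that treatment the same saddle point has a barrier in free energy (low modes after Grimme, 1 atm) above the reactant at its lowest located minimum at ωB97M-V/def2-TZVP//B3LYP-D3(BJ)/def2-SVP in the gas phase that comes to 46.7 kcal/mol.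

Which number remains once the standard state is changed as well? For this one molecule rearranging into one molecule, the calculation gives a barrier in free energy (low modes after Grimme, 1 M) above the reactant at its lowest located minimum at ωB97M-V/def2-TZVP//B3LYP-D3(BJ)/def2-SVP in the gas phase that comes to 46.7 kcal/mol.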